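At the reactant end of the path stand the two molecules of the reaction as drawn: `COC(=O)[C:3](C(=O)OC)=[S+:2][O-:9].C[C:5]#[C:8]Br>>COC(=O)[C:3]1(C(=O)OC)[S:2][O:9][C:8](Br)=[C:5]1C`. The molecule on the left is a sulfine. C3 carries two methyl ester groups and is double-bonded to S2; S2 bears a positive formal charge and a single bond to O9, which bears a negative formal charge. The second molecule is an alkyne with a triple bond between C5 and C8; C5 carries a methyl group and C8 carries a bromine atom. At this end C3 and C5 share no bond, and neither do O9 and C8.

As drawn, from left to right, this step is a 1,3-dipolar cycloaddition of a sulfine (a thiocarbonyl oxide) to an alkyne.

Read across the arrow, the drawing shows two bonds that form, C3-C5 and O9-C8. C3-S2 drops to a single bond and C5-C8 drops to a double bond. C3, S2, O9, C8 and C5 make up a ring of five atoms in the product, with both ester groups still on C3, the methyl group on C5 and the bromine atom on C8. S2 stands between C3 and O9 in that ring and takes part in neither new bond. S2 and O9 carry no formal charge in the product as drawn.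

The path can now be followed from the reactant end. Energies are given in electronic energy at B3LYP-D3(BJ)/def2-SVP in the gas phase and a barrier is counted from the complex of the two partners, unless something else is named. Bond orders are Wiberg bond orders in the IAO basis and charges are IAO charges.

How far apart are C3 and C5, and O9 and C8, at a point on the climb? The point at 26% of the stretch of the path in which the bonds change has an electronic energy at B3LYP-D3(BJ)/def2-SVP in the gas phase of 20.2 kcal/mol above the complex of the two partners, with 2.44 Å for C3-C5 (bond order 0.18), 2.22 Å for O9-C8 (0.20).

Where along the stretch does the transition state lie? The transition state lies at 36% of the stretch of the path in which the bonds change. What separates C3 from C5 and O9 from C8 there? The point at 36% of the stretch of the path in which the bonds change has an electronic energy at B3LYP-D3(BJ)/def2-SVP in the gas phase of 21.4 kcal/mol above the complex of the two partners, with 2.33 Å for C3-C5 (bond order 0.28), 2.09 Å for O9-C8 (0.31).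

How high does the transition state stand? The calculation gives a 21.4 kcal/mol barrier above the complex of the two partners, in electronic energy at B3LYP-D3(BJ)/def2-SVP in the gas phase. Beside it stands a 30.0 kcal/mol barrier above the complex of the two partners, in electronic energy at ωB97M-V/def2-TZVP//B3LYP-D3(BJ)/def2-SVP in the gas phase.

Is this transition state early or late? At the transition state the two forming bonds stand, on average, at 29% of their change in bond order; under 40% counts as early and over 60% as late, so it is early; the per cent of the stretch measures something else, the place on the way. Along the path the bonds change in one stage.

On the descent, the pairs to watch remain C3-C5 and O9-C8: the point at 50% of the stretch of the path in which the bonds change has an electronic energy at B3LYP-D3(BJ)/def2-SVP in the gas phase of 18.2 kcal/mol above the complex of the two partners, with 2.19 Å for C3-C5 (bond order 0.45), 1.91 Å for O9-C8 (0.52). From the point at 50% of that stretch the energy has 74.6 kcal/mol yet to fall to the minimum at the product end of the path. The step has a -56.4 kcal/mol reaction energy between the minima at the two ends of the path, in electronic energy at B3LYP-D3(BJ)/def2-SVP in the gas phase. A basis as small as def2-SVP describes oxidised sulfur poorly. On the same geometries the more reliable ωB97M-V/def2-TZVP gives this step a reaction energy of -50.3 kcal/mol.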